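I start by reading the drawing: `C1CC1[C:1]#[N+:7][O-:5].COC[C:8]#[CH:2]>>COC[c:8]1[o:5][n:7][c:1](C2CC2)[cH:2]1`. C1 carries the cyclopropyl ring and is bonded to N7. O5 sits on N7 at the far end of that chain. C8 carries the methoxymethyl group. C2 carries one hydrogen. Two bonds must form, C1-C2 and O5-C8. The ring in the product has five atoms. C1 ends up on C2 and O5 on C8, so the methoxymethyl group stands next to O5 and the cyclopropyl ring stands next to N7.

As drawn, from left to right, this step is a 1,3-dipolar cycloaddition of a nitrile oxide to an alkyne.

Now I follow the forecaster. The forecaster reasoned that this alkyne had no activating conjugation. It judged that the ether oxygen would exert only a weak inductive effect. It reasoned that the cyclopropyl group would slightly stabilise the nitrile oxide and would raise the barrier. An unhindered C2 should keep the transition state accessible. For the overall energy, the forecaster reasoned that two pi bonds would be traded for two sigma bonds. It expected the stored energy of the nitrile oxide to be released and the new ring to add to the gain.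

I leave the structures and commit to a count. What follows is electronic energy at ωB97M-V/def2-TZVP on geometries from B3LYP-D3(BJ)/def2-SVP in the gas phase wherever nothing else is named, with each barrier counted from the separated molecules. For the saddle point the calculation gives a barrier of 12.1 kcal/mol in electronic energy above the separated molecules at ωB97M-V/def2-TZVP//B3LYP-D3(BJ)/def2-SVP in the gas phase. The blind forecast of 14.0 kcal/mol for the barrier in electronic energy above the separated molecules at ωB97M-V/def2-TZVP//B3LYP-D3(BJ)/def2-SVP in the gas phase lies 1.9 kcal/mol over the calculated value and counts as a hit.

A barrier needs a zero, and I have a second one. The two partners form a complex. That zero yields a barrier of 16.2 kcal/mol in electronic energy above the complex of the two partners at ωB97M-V/def2-TZVP//B3LYP-D3(BJ)/def2-SVP in the gas phase. I want the distance between the two zeros next, on the method that made the geometries. Counted from the complex of the two partners the barrier in electronic energy at B3LYP-D3(BJ)/def2-SVP in the gas phase is 5.5 kcal/mol higher than counted from the separated molecules. The depth of the complex is no sharp number here: in a double-zeta basis close partners borrow each other's basis functions, and that lowers both the complex and the transition state by a few kcal/mol against the separated molecules.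

Now I hold the geometries fixed and swap the method. The barrier in electronic energy above the separated molecules in the gas phase, always with the saddle point and the minima on both sides as optimised at B3LYP-D3(BJ)/def2-SVP, comes to 8.1 kcal/mol at B3LYP-D3(BJ)/def2-SVP, 11.6 kcal/mol at B3LYP/6-31G(d), 13.1 kcal/mol at ωB97X-D/6-311+G(d,p), 14.3 kcal/mol at ωB97X-D/def2-TZVP and 12.1 kcal/mol at ωB97M-V/def2-TZVP. I write down the shifts one at a time. Set against B3LYP-D3(BJ)/def2-SVP, B3LYP/6-31G(d)//B3LYP-D3(BJ)/def2-SVP raises the barrier, counted from the separated molecules, by 3.5 kcal/mol, both in electronic energy in the gas phase. I go on to the next one: set against B3LYP-D3(BJ)/def2-SVP, ωB97X-D/6-311+G(d,p)//B3LYP-D3(BJ)/def2-SVP raises the barrier, counted from the separated molecules, by 5.0 kcal/mol, both in electronic energy in the gas phase. The third comes straight after: set against B3LYP-D3(BJ)/def2-SVP, ωB97X-D/def2-TZVP//B3LYP-D3(BJ)/def2-SVP raises the barrier, counted from the separated molecules, by 6.2 kcal/mol, both in electronic energy in the gas phase.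

The continuum models come last. Going from the gas phase to a conductor-like polarizable continuum model of toluene at B3LYP-D3(BJ)/def2-SVP, in electronic energy, raises the barrier, counted from the separated molecules, by 1.2 kcal/mol. The second model of that solvent comes next: going from the gas phase to the SMD (solvation model based on density) continuum model of toluene at B3LYP-D3(BJ)/def2-SVP, in electronic energy, raises the barrier, counted from the separated molecules, by 1.5 kcal/mol. I switch solvent. Going from the gas phase to a conductor-like polarizable continuum model of acetonitrile at B3LYP-D3(BJ)/def2-SVP, in electronic energy, raises the barrier, counted from the separated molecules, by 2.1 kcal/mol. I close the set with this: going from the gas phase to the SMD (solvation model based on density) continuum model of acetonitrile at B3LYP-D3(BJ)/def2-SVP, in electronic energy, raises the barrier, counted from the separated molecules, by 1.9 kcal/mol.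

Where does the step lead? I get a reaction energy of -82.0 kcal/mol in electronic energy between the minima at the two ends of the path at ωB97M-V/def2-TZVP//B3LYP-D3(BJ)/def2-SVP in the gas phase. I note a reaction energy of -78.1 kcal/mol in electronic energy between the minima at the two ends of the path at B3LYP-D3(BJ)/def2-SVP in the gas phase. I also write down a reaction energy of -86.1 kcal/mol in electronic energy between the separate, relaxed molecules of the two sides at ωB97M-V/def2-TZVP//B3LYP-D3(BJ)/def2-SVP in the gas phase. The blind forecast of -70.0 kcal/mol for the reaction energy in electronic energy between the separate, relaxed molecules of the two sides at ωB97M-V/def2-TZVP//B3LYP-D3(BJ)/def2-SVP in the gas phase lies 16.1 kcal/mol over the calculated value.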